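The bonds to make and break can be read off the drawn reaction: `FC(F)(F)C(F)(F)[CH:2]=[CH2:7].C1CC1[C:8](=[O:5])[O:9][OH:3]>>FC(F)(F)C(F)(F)[C@@H:2]1[CH2:7][O:3]1.C1CC1[C:8]([OH:5])=[O:9]`. C7-O3 and C2-O3 form, which puts the oxygen O3 on both alkene carbons. H3-O5 forms as well. O3-H3 breaks and O3-O9 breaks. That makes three bonds formed and two broken, and all five touch O3 or its hydrogen H3.

As drawn, from left to right, this step is an epoxidation of an alkene by a peracid (the Prilezhaev reaction).

Start with the alkene `[CH2:7]=[CH:2]C(F)(F)C(F)(F)F`. Its double bond runs between C2 and C7. C7 is a bare methylene end, with two hydrogens and nothing else on it. C2 carries one hydrogen and a pentafluoroethyl group: the carbon bonded directly to C2 holds two fluorines, and the next carbon out holds three. Neither C2 nor C7 bears a fluorine itself. The two ends of the double bond are therefore unlike as drawn.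

The oxidant is the peracid `[O:5]=[C:8]([O:9][OH:3])C1CC1`. Its chain runs from C8 through O9 to O3, with H3 on O3 at the end of the chain, and O5 is the carbonyl oxygen on C8. A cyclopropyl group sits on C8. None of the bonds of that group stands among those that change.

On the alkene side, C7-C2 drops to a single bond as O3 bridges the two carbons. The result is the epoxide `FC(F)(F)C(F)(F)[C@@H:2]1[CH2:7][O:3]1`, a ring of three atoms: two carbons and one oxygen. The pentafluoroethyl group stays on C2, C7 keeps its two hydrogens, and C2 is drawn with a defined configuration.

On the acid side, O3 leaves the chain and H3 moves over to O5. C8 keeps both of its remaining oxygens. O9-C8 rises to a double bond, so O9 ends up as the carbonyl oxygen. C8-O5 drops to a single bond, and O5 becomes the hydroxyl oxygen. The second product is the carboxylic acid `[O:9]=[C:8]([OH:5])C1CC1`, still carrying its cyclopropyl group on C8. The carbonyl and the hydroxyl have changed places on C8, and H3 now sits on the oxygen that started as the carbonyl. All of these changes belong to this one step, and the path was followed down from its saddle point to both ends.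

Energies are electronic, at B3LYP-D3(BJ)/def2-SVP in the gas phase, counted from the complex of the two partners; how far a bond has come means the share made of its change in Wiberg bond order between the path's two ends. 24.9 kcal/mol is the barrier, -53.2 kcal/mol the reaction energy. At the saddle point C7-O3 measures 1.97 Å (bond order 0.38), C2-O3 measures 2.01 Å (bond order 0.35), H3-O5 measures 1.50 Å (bond order 0.22), O3-H3 measures 1.04 Å (bond order 0.65) and O3-O9 measures 1.86 Å (bond order 0.50). At the saddle point the several forming and breaking bonds have come 34% of their way on the mean; its class, 179 steps computed alike, has a median of 27%, with eight of ten from 23% to 31%: this step lies over the upper end of that span. Halved at the median of their reaction energies, -53.6 kcal/mol, these steps show a median of 27% at the saddle points of the more downhill half and of 29% in the other half: in this class the bonds have come less far at the saddle points of the more downhill steps; this step is of the less downhill half. Beside two other classes computed alike, from the most downhill on, each with its median reaction energy and the median of how far the bonds have come at its saddle points: this step's class, 179 steps: -53.6 kcal/mol, 27%; a transfer of two hydrogens from an amine borane to an imine, 82 steps: -20.6 kcal/mol, 38%; a loss of carbon monoxide from a pyrrole-2,3-dione to an imidoylketene, 227 steps: +38.0 kcal/mol, 74%. On a next step of this step's class allow for 4 points to either side of the class's median: eight of ten or more of its steps lie within that; less far the more downhill that next step is. At the more reliable ωB97M-V/def2-TZVP the median reaction energy for the loss of carbon monoxide from a pyrrole-2,3-dione to an imidoylketene would be about +29 kcal/mol in place of +38.0 kcal/mol.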